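`FC(F)(F)c1cccc([CH2:7][OH:4])c1.C1C[C:9](=[O:1])C1`

Notes to self on this step. Start with the left-hand alcohol: C7 is a benzylic carbon carrying H7 and the hydroxyl oxygen O4, with H4 on O4. The benzene ring on C7 has a trifluoromethyl group in the meta position. The other partner is cyclobutanone: C9 is its carbonyl carbon, double-bonded to O1 and sitting in a four-membered ring.

The reaction as drawn is `FC(F)(F)c1cccc([CH2:7][OH:4])c1.C1C[C:9](=[O:1])C1>>FC(F)(F)c1cccc([CH:7]=[O:4])c1.C1C[CH:9]([OH:1])C1`.

The step drawn here, read from left to right, is an uncatalysed transfer of two hydrogens from an alcohol to a carbonyl group.

Reading the right-hand side: O4 is now a carbonyl oxygen on C7, while C9 holds the former H7 and O1, with the former H4 on O1. The four-membered ring stays whole. So H7-C7 and O4-H4 break, H7-C9 and H4-O1 form, C7-O4 rises to a double bond and C9-O1 drops to a single bond.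

From the structures one would expect both hydrogens to move in a single event through one transition state, with no intermediate between. The forecaster reasoned that no stable ion pair could exist without a catalyst. The forecaster reasoned that the trifluoromethyl group would make C7 a poorer hydride donor, and that this would raise the barrier. The forecaster argued that two strong bonds stretching at once should also demand energy. The forecaster reasoned that a deactivated C7 paired with a strong acceptor at C9 would let H7-C7 lengthen appreciably before H7-C9 is well formed. The forecaster expected a central transition state.

Now the calculation. Unless something else is named, barriers are counted from the complex of the two partners and given in electronic energy, in the gas phase, at B3LYP-D3(BJ)/def2-SVP. The bond orders are of Wiberg's kind, in the IAO basis.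

Where does the transition state lie? The transition state comes at 49% of the stretch of the path in which the bonds change. Take the bonds to the two moving hydrogens there: H7-C7 and H7-C9 for H7, O4-H4 and H4-O1 for H4. At 49% of the stretch of the path in which the bonds change, the electronic energy at B3LYP-D3(BJ)/def2-SVP in the gas phase is 33.6 kcal/mol above the complex of the two partners, with H7-C9 at 1.33 Å (bond order 0.46), H4-O1 at 1.20 Å (0.43), H7-C7 at 1.34 Å (0.46), O4-H4 at 1.19 Å (0.44).

Now the place of the saddle point. The blind forecast that the transition state would be central holds: early or late is judged here by the bond orders: on average the four forming and breaking bonds have come 50% of their way at the transition state (early under 40%, late over 60%), which makes it central; the place on the way, in per cent of the stretch, is a second measure.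

How high is the climb? The calculation gives a barrier that comes to 38.6 kcal/mol above the complex of the two partners, in electronic energy at ωB97M-V/def2-TZVP//B3LYP-D3(BJ)/def2-SVP in the gas phase. Beside it stands a barrier that comes to 33.6 kcal/mol above the complex of the two partners, in electronic energy at B3LYP-D3(BJ)/def2-SVP in the gas phase. The blind forecast of 35.0 kcal/mol for the barrier in electronic energy above the complex of the two partners at B3LYP-D3(BJ)/def2-SVP in the gas phase was 1.4 kcal/mol too high, which counts as a hit.

Do the bonds change together or one after the other? H7-C9, H4-O1, H7-C7 and O4-H4 are about equally far along at the transition state. On H7-C7 against H7-C9, the blind forecast that H7-C7 would change before H7-C9 along the path stays open: the calculation does not settle it. The forecast that the path would run in one stage holds: the path runs in one stage.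

Next, the same four bonds on the far side of the saddle point, with H7-C9 and H4-O1 to watch. At 96% of the stretch of the path in which the bonds change, the electronic energy at B3LYP-D3(BJ)/def2-SVP in the gas phase is 17.2 kcal/mol above the complex of the two partners, with H7-C9 at 1.10 Å (bond order 0.85), H4-O1 at 0.98 Å (0.77), H7-C7 at 1.78 Å (0.08), O4-H4 at 1.70 Å (0.10).

From the point at 96% of that stretch the energy has 12.9 kcal/mol yet to fall to the minimum at the product end of the path. The step carries a 4.3 kcal/mol reaction energy between the minima at the two ends of the path, in electronic energy at B3LYP-D3(BJ)/def2-SVP in the gas phase.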